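I start with what is drawn. The reactant is `O=[C:1]1[O:3][C@H:7]2C[C@@H:5]12`. A lactone ring of four atoms holds C1, O3, C7 and C5. C1 carries the carbonyl oxygen outside the ring and is bonded to O3 and to C5. O3 links C1 to C7. C7 and C5 are bonded to each other, and both are also bonded to one methylene carbon, so a three-membered carbon ring shares the C7-C5 edge with the lactone.

Now the products: `C1[CH:7]=[CH:5]1` and `O=[C:1]=[O:3]`. I go through the bonds one by one. C1-C5 breaks. O3-C7 breaks. C7-C5 rises to a double bond. C1-O3 rises to a double bond. The methylene carbon keeps both of its bonds, and the carbonyl oxygen stays on C1. One molecule becomes two. At the saddle point the reacting atoms form a ring of four atoms.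

I commit to that reading and move on to energies. How high is the climb to this saddle point? How much does the number move when only the level changes? I need a convention for that: energies are given in electronic energy at B3LYP-D3(BJ)/def2-SVP in the gas phase, unless something else is named, and a barrier is counted from the minimum at the reactant end of the path. The saddle point and the minima on both sides were optimised there, and every other level is a single point on those structures.

I take the geometry's own level as the reference. For the climb the calculation gives a barrier in electronic energy above the minimum at the reactant end of the path at B3LYP-D3(BJ)/def2-SVP in the gas phase that comes to 49.8 kcal/mol. Across the path it gives a reaction energy of 2.9 kcal/mol in electronic energy between the minima at the two ends of the path at B3LYP-D3(BJ)/def2-SVP in the gas phase.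

Next I take the level whose name stands closest to the reference. The calculation then gives a barrier in electronic energy above the minimum at the reactant end of the path at B3LYP/def2-SVP//B3LYP-D3(BJ)/def2-SVP in the gas phase that comes to 50.3 kcal/mol. Set against the reference, in electronic energy in the gas phase, the change from B3LYP-D3(BJ)/def2-SVP to B3LYP/def2-SVP//B3LYP-D3(BJ)/def2-SVP moves the barrier, counted from the minimum at the reactant end of the path, by 0.5 kcal/mol, which counts as about the same. Between the two ends the calculation gives a reaction energy of 2.4 kcal/mol in electronic energy between the minima at the two ends of the path at B3LYP/def2-SVP//B3LYP-D3(BJ)/def2-SVP in the gas phase.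

One level remains, with another name in both of its parts. What does it make of the same climb? The calculation gives a barrier in electronic energy above the minimum at the reactant end of the path at M06-2X/def2-TZVP//B3LYP-D3(BJ)/def2-SVP in the gas phase that comes to 55.5 kcal/mol. For the two ends it gives a reaction energy of 3.5 kcal/mol in electronic energy between the minima at the two ends of the path at M06-2X/def2-TZVP//B3LYP-D3(BJ)/def2-SVP in the gas phase. Set against the reference once again, in electronic energy in the gas phase, the change from B3LYP-D3(BJ)/def2-SVP to M06-2X/def2-TZVP//B3LYP-D3(BJ)/def2-SVP raises the barrier, counted from the minimum at the reactant end of the path, by 5.7 kcal/mol.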